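The bonds to make in `CO[c:3]1[cH:8][cH:2]o[cH:7]1.CC(=O)OC[CH:4]=[O:9]>>CO[C:3]1=[CH:8][C@H:2]2O[C@@H:7]1[O:9][C@@H:4]2COC(C)=O` are C2-C4 and C7-O9. In the aldehyde `CC(=O)OC[CH:4]=[O:9]`, C4-O9 drops to a single bond. In the five-membered ring of `CO[c:3]1[cH:8][cH:2]o[cH:7]1`, C2-C8 and C3-C7 drop to a single bond, and C8-C3 rises to a double bond. The methoxy group stays on C3, and the acetoxymethyl group stays on C4. The ring oxygen stays bonded to C2 and C7, so the product is a bridged bicycle.

As drawn, from left to right, this step is a hetero-Diels-Alder reaction of a diene with a heterodienophile.

How high is the saddle point between the two starting molecules and this bridged product? When one saddle point carries several energies, which of them is being quoted as the barrier? And where does the path end, compared with where it began?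

Unless something else is named, an energy here is an electronic energy at ωB97M-V/def2-TZVP on geometries from B3LYP-D3(BJ)/def2-SVP in the gas phase and a barrier is counted from the separated molecules. The path computed for this step runs through the exo saddle point, though the endo one is lower in energy. The starting figure for this pair is a barrier of 23.3 kcal/mol in electronic energy above the separated molecules at ωB97M-V/def2-TZVP//B3LYP-D3(BJ)/def2-SVP in the gas phase. Now the same saddle point can be taken through one correction at a time.

Zero-point energy comes in at the start of that walk, and the calculation then has a barrier of 25.2 kcal/mol in electronic energy with zero-point energy above the separated molecules at ωB97M-V/def2-TZVP//B3LYP-D3(BJ)/def2-SVP in the gas phase. Going from electronic energy to electronic energy with zero-point energy at B3LYP-D3(BJ)/def2-SVP in the gas phase raises the barrier, counted from the separated molecules, by 1.9 kcal/mol. Enthalpy is the next stop, with a barrier of 24.5 kcal/mol in enthalpy above the separated molecules at ωB97M-V/def2-TZVP//B3LYP-D3(BJ)/def2-SVP in the gas phase. Going from electronic energy to enthalpy at B3LYP-D3(BJ)/def2-SVP in the gas phase raises the barrier, counted from the separated molecules, by 1.2 kcal/mol.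

Then comes free energy, with a barrier of 38.1 kcal/mol in free energy (harmonic, 1 atm) above the separated molecules at ωB97M-V/def2-TZVP//B3LYP-D3(BJ)/def2-SVP in the gas phase. Going from electronic energy to free energy (harmonic, 1 atm) at B3LYP-D3(BJ)/def2-SVP in the gas phase raises the barrier, counted from the separated molecules, by 14.8 kcal/mol. A different treatment of the low modes gives a barrier of 39.2 kcal/mol in free energy (low modes after Grimme, 1 atm) above the separated molecules at ωB97M-V/def2-TZVP//B3LYP-D3(BJ)/def2-SVP in the gas phase.

For dissolved molecules, the standard state of a free energy is the fixed reference concentration at which each species is counted. With that reference, the harmonic treatment gives a barrier of 36.2 kcal/mol in free energy (harmonic, 1 M) above the separated molecules at ωB97M-V/def2-TZVP//B3LYP-D3(BJ)/def2-SVP in the gas phase. The treatment of the low modes on the same reference gives a barrier of 37.3 kcal/mol in free energy (low modes after Grimme, 1 M) above the separated molecules at ωB97M-V/def2-TZVP//B3LYP-D3(BJ)/def2-SVP in the gas phase.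

The step ends with a reaction energy of 2.6 kcal/mol in electronic energy between the minima at the two ends of the path at ωB97M-V/def2-TZVP//B3LYP-D3(BJ)/def2-SVP in the gas phase. The calculation also gives a reaction energy of 8.4 kcal/mol in electronic energy between the minima at the two ends of the path at B3LYP-D3(BJ)/def2-SVP in the gas phase.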